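Exam question: which bonds change in the step `N#C[c:9]1[cH:2][cH:5]o[cH:8]1.N/C(=[O+]\[B-](F)(F)F)[CH:4]=[CH2:7]>>N#C[C:9]1=[CH:2][C@H:5]2O[C@@H:8]1[C@@H:4](/C(N)=[O+]/[B-](F)(F)F)[CH2:7]2`, and how high is its barrier?

Answer: two bonds have to be made, C5-C7 and C8-C4, and no bond is broken outright; the other changes are changes of bond order. Take the partners as drawn. The diene `N#C[c:9]1[cH:2][cH:5]o[cH:8]1` is a five-membered ring of four carbons and one oxygen. C5 and C8 are the two carbons bonded to that oxygen, C2 is the ring neighbour of C5, and C9, which carries the cyano group, lies between C2 and C8. The dienophile `[CH2:7]=[CH:4]/C(N)=[O+]/[B-](F)(F)F` has a terminal methylene carbon, C7, double-bonded to C4, and C4 carries the amide carbon. The amide oxygen is bonded to a boron that holds three fluorines; as drawn, this oxygen bears a formal positive charge and the boron a formal negative one.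

Now join the ends. C7 bonds to C5 and C4 bonds to C8, so the dienophile is linked to both ends of the diene in the same step. C7-C4 drops to a single bond. In the diene, C5-C2 and C9-C8 drop to single bonds, and C2-C9 rises to a double bond. The product `N#C[C:9]1=[CH:2][C@@H:5]2[CH2:7][C@H:4](/C(N)=[O+]/[B-](F)(F)F)[C@H:8]1O2` therefore contains a six-membered carbon ring running through C5, C2, C9, C8, C4 and C7, and the oxygen, still bonded to C5 and C8, bridges that ring. The cyano group stays on C9, C4 keeps the amide group with its boron, and C7 is now a methylene between C4 and C5.

At the saddle point the reacting atoms form a ring of six atoms, and the optimised structure is endo, with the amide carbonyl group s-cis to the reacting double bond beside it and with boron anti.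

No structure was relaxed in a solvent: each number there rests on single points at the gas-phase geometries and is set against the gas phase; energies are electronic, at B3LYP-D3(BJ)/def2-SVP, the barrier counted from the complex of the two partners; 0.5 kcal/mol or less counts as about the same. For this step the calculation arrives at a barrier of 25.6 kcal/mol in the gas phase. Acetonitrile lowers the barrier by 6.3 kcal/mol in the conductor-like model and lowers it by 7.4 kcal/mol in SMD. Toluene lowers the barrier by 3.3 kcal/mol in the conductor-like model and lowers it by 3.2 kcal/mol in SMD. In the conductor-like model the barrier comes out 3.0 kcal/mol lower in acetonitrile than in toluene. By charge is meant the IAO charge. The labelled atoms are C2, C5, C8 and C9, the four carbons of the diene ring, and C4 and C7, the two alkene carbons of the dienophile; at them C5-C7 and C8-C4 form, C2-C9 rises to a double bond, and C5-C2, C9-C8 and C7-C4 drop to single bonds. At the transition state the labelled atoms bear about as much charge, signs aside, as at the reactant end of the path. Of every 100 steps computed alike whose labelled atoms bear about as much charge, signs aside, at the transition state, acetonitrile in the conductor-like model lowers the barrier in 51, leaves it about the same in 33 and raises it in 16: this step is one of the 51 with the lower barrier; in SMD acetonitrile lowers this step's barrier.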